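`COc1ccccc1[CH2:6][c:2]1[n:9][o:7][c:5](=O)[o:4]1`

C6-N9 forms, and C6-C2, N9-O7 and C5-O4 break, in this reaction: `COc1ccccc1[CH2:6][c:2]1[n:9][o:7][c:5](=O)[o:4]1>>COc1ccccc1[CH2:6][N:9]=[C:2]=[O:4].O=[C:5]=[O:7]`. The step drawn here, read from left to right, is a loss of carbon dioxide from a dioxazolone to an isocyanate (the Lossen type).

The left side holds one molecule, `COc1ccccc1[CH2:6][c:2]1[n:9][o:7][c:5](=O)[o:4]1`. Its five-membered ring runs C2, N9, O7, C5, O4 and back to C2, which makes two carbons, one nitrogen and two oxygens. C5 stands between the ring oxygens O7 and O4 and carries a carbonyl oxygen outside the ring. C2 stands between N9 and O4 and carries the side chain through C6. N9 has no hydrogen and no substituent outside the ring. C6 is a methylene carbon with two hydrogens, and its remaining partner is a benzene ring. The ring carbon next to that attachment point bears a methoxy group.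

The right side holds two molecules. One is the isocyanate `COc1ccccc1[CH2:6][N:9]=[C:2]=[O:4]`, with the chain C6, N9, C2, O4. The other is carbon dioxide, `O=[C:5]=[O:7]`, built from C5, O7 and the old carbonyl oxygen.

C6-N9 forms and C6-C2 breaks, so C6 passes from C2 to N9 and takes its benzene ring with it. N9-O7 breaks and C5-O4 breaks, which opens the ring at two places and separates the two product molecules. C2-O4 rises to a double bond in the isocyanate, and O7-C5 rises to a double bond in carbon dioxide.

Both levels are run on one set of geometries, from B3LYP-D3(BJ)/def2-SVP; by reaction energy is meant the difference between the separate, relaxed molecules of the two sides; the energies are electronic, in the gas phase. For this step the calculation gives a reaction energy of -39.5 kcal/mol at B3LYP-D3(BJ)/def2-SVP and of -36.4 kcal/mol at ωB97M-V/def2-TZVP: the reaction energy shifts by +3.1 kcal/mol. Among the 256 steps counted for this class, the shift has its median at +3.1 kcal/mol; +2.8 kcal/mol to +3.5 kcal/mol holds eight of ten; this step, one of those counted, lies inside that span. On a further step of the class, the class's rule gives its reaction energy at ωB97M-V/def2-TZVP as the one at B3LYP-D3(BJ)/def2-SVP plus 3.1 kcal/mol, give or take 0.4 kcal/mol, as far as that span reaches from the median; the margin tells how well the one level can stand in for the other in this class, not how accurate either is. Worked on this step, -39.5 kcal/mol plus 3.1 kcal/mol makes -36.4 kcal/mol: the value at ωB97M-V/def2-TZVP, to the tenth.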